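What sits at the reacting atoms of `N#Cc1ccc([C@@H:4]2[CH2:9][C:5](=O)[CH2:8]2)cc1>>N#Cc1ccc([CH:4]=[CH2:8])cc1.O=[C:5]=[CH2:9]`? C4 carries one hydrogen and a benzene ring whose para position holds the cyano group. C5 is a carbonyl carbon. C8 and C9 are methylene carbons.

As drawn, from left to right, this step is a [2+2] cycloreversion of a cyclobutanone to a ketene and an alkene.

How is the reactant built? In `N#Cc1ccc([CH:4]2[CH2:9][C:5](=O)[CH2:8]2)cc1` a four-membered ring runs through C4, C9, C5 and C8. C5 is bonded to both methylene carbons, and C4 is bonded to the same two.

Which bonds are gone on the product side? C9-C4 breaks and C8-C5 breaks, at opposite edges of the ring, and two separate molecules take its place.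

Which bonds are new? C4-C8 rises to a double bond, and C9-C5 rises to a double bond. Each of these pairs of atoms is already bonded in the ring.

What is each product? The alkene `[CH2:8]=[CH:4]c1ccc(C#N)cc1` is a vinyl benzene, with C4 as the carbon attached to the benzene ring and C8 as the methylene end. The ketene `[CH2:9]=[C:5]=O` has C5 doubly bonded to both its oxygen and C9, and C9 is its methylene end.

By reaction energy is meant the difference between the separate, relaxed molecules of the two sides; the energies are electronic, in the gas phase; both levels are run on one set of geometries, from B3LYP-D3(BJ)/def2-SVP.

From M06-2X/def2-TZVP to ωB97M-V/def2-TZVP this step's reaction energy goes from 21.6 kcal/mol to 24.4 kcal/mol, a shift of +2.8 kcal/mol.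

Among the 53 steps counted for this class, shifts run from +2.0 kcal/mol to +2.7 kcal/mol in eight cases of ten, with a median of +2.3 kcal/mol; among those counted, this step lies over that span.

For a further step in this class, add 2.3 kcal/mol to its reaction energy at M06-2X/def2-TZVP to estimate the one at ωB97M-V/def2-TZVP; 0.4 kcal/mol is the margin, that span's farthest reach from its median; such a margin covers the move from one level to the other and says nothing of the error left at the second.

For this step the rule yields 21.6 kcal/mol plus 2.3 kcal/mol, that is 23.9 kcal/mol; at ωB97M-V/def2-TZVP the calculation gives 24.4 kcal/mol; the two values lie 0.5 kcal/mol apart, outside the margin.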